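The reactant is an open chain whose quaternary carbon carries a methyl group, an amino group, a formyl group and a ketenimine arm; the product is a conjugated imine with an enamine end.

`C[C:5]([CH:8]=O)([CH:4]=[C:2]=[NH:1])[NH2:9]>>[H]/[N:1]=[C:2]([CH:8]=O)\[CH:4]=[C:5](\C)[NH2:9]`

As drawn, the formyl group leaves the quaternary carbon and lands on the central carbon of the ketenimine: C5-C8 breaks and C2-C8 forms.

In e, and in the order reactant end of the path, transition state, product end, the labelled atoms bear these IAO charges, at B3LYP-D3(BJ)/def2-SVP: C8 0.24, 0.20, 0.26; C5 0.12, 0.11, 0.18; C4 -0.30, -0.18, -0.31; C2 0.21, 0.07, 0.11; N9 -0.54, -0.49, -0.45; N1 -0.37, -0.37, -0.44.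

C4 is the methine carbon that links the quaternary centre to the ketenimine carbon, and at the transition state C4 is more positive than at the reactant end of the path, by 0.12 e, and than at the product end, by 0.13 e. C2, the central ketenimine carbon between C4 and the imine nitrogen, is the atom that receives the formyl group; among the labelled atoms C2 has become more negative by 0.14 e on the way to the transition state, more than any other. Taken together, the labelled atoms bear less charge, whatever its sign, at the transition state than at either end of the path.

Once more in the order reactant end of the path, transition state, product end, the bonds that change have these Wiberg orders (IAO basis, at B3LYP-D3(BJ)/def2-SVP): C2-C8 0.02, 0.36, 0.99; C5-C8 0.92, 0.33, 0.00; C5-C4 0.96, 1.18, 1.54; C5-N9 0.99, 1.13, 1.30; C2-C4 1.76, 1.21, 1.15; C2-N1 2.10, 2.05, 1.73.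

C8 is the carbon of the formyl group, bonded to the aldehyde oxygen, and of the bonds that form or break, C5-C8, which breaks, has come furthest at the transition state, 64% of its change in bond order, and C2-C8, which forms, least, 35%. Added up over the changing bonds that end at one atom, the Wiberg orders at the reactant end of the path, at the transition state and at the product end come to: C4 (C5-C4 and C2-C4): 2.72, 2.39, 2.69, lowest at the transition state; C2 (C2-C8, C2-C4 and C2-N1): 3.88, 3.62, 3.87, lowest at the transition state. Of every 100 labelled carbon and hydrogen atoms, in the steps computed for this set as this one was, that have two or more changing bonds and are more positive at the transition state than at either end of the path, the sum of these bonds' orders is lowest at the transition state, by 0.10 or more against both ends, in 84, neither lowest nor highest by that much in 15, and highest in 1; C4 is one of the 84 with the lowest sum at the transition state.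

For this migration of the formyl group along the chain from C5 to C2 the calculation gives a 63.7 kcal/mol barrier in electronic energy above the minimum at the reactant end of the path at ωB97M-V/def2-TZVP//B3LYP-D3(BJ)/def2-SVP in the gas phase.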